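Start with what sits on the reacting atoms in `O=c1o[cH:5][cH:7][cH:2][cH:1]1.c1csc([CH:4]=[CH2:9])c1>>O=C1O[C@@H:5]2[CH:7]=[CH:2][C@H:1]1[C@@H:4](c1cccs1)[CH2:9]2`. In the ring of the first molecule, C1 stands next to the carbonyl carbon, and C5 is bonded to the ring oxygen. In the second molecule, C4 carries the thiophene ring, and C9 is a methylene end. Which bonds change? C1-C4 and C5-C9 are the new bonds, C2-C7 rises to a double bond, and C1-C2, C7-C5 and C4-C9 each drop to a single bond.

The step drawn here, read from left to right, is a Diels-Alder reaction of a 2-pyrone with an alkene.

What would you expect from these structures alone? The forecaster reasoned that the ring would give up its delocalization in the adduct. It reasoned that the vinyl group would lose its conjugation with the thiophene. The forecaster argued that both losses should make the reaction less exothermic than a simple diene and alkene combination. It concluded that two sigma bonds replacing two pi bonds should still carry the step clearly downhill. For the climb, the forecaster judged the orbital match moderate. It reasoned that part of the lost delocalization would be paid at the transition state, and that the barrier would stand above that of a plain cyclic diene.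

Now fix the setting, unless another is named: electronic energy, ωB97M-V/def2-TZVP//B3LYP-D3(BJ)/def2-SVP, the gas phase, with a barrier measured from the separated molecules. How high is the saddle point, then? The calculation finds a barrier of 19.2 kcal/mol above the separated molecules, in electronic energy at ωB97M-V/def2-TZVP//B3LYP-D3(BJ)/def2-SVP in the gas phase. The blind forecast of 25.0 kcal/mol for the barrier in electronic energy above the separated molecules at ωB97M-V/def2-TZVP//B3LYP-D3(BJ)/def2-SVP in the gas phase turned out 5.8 kcal/mol too high.

You have seen the bare electronic figure, so take the next kind of energy. Zero-point energy brings a barrier of 20.5 kcal/mol above the separated molecules, in electronic energy with zero-point energy at ωB97M-V/def2-TZVP//B3LYP-D3(BJ)/def2-SVP in the gas phase. Enthalpy comes with a barrier of 19.9 kcal/mol above the separated molecules, in enthalpy at ωB97M-V/def2-TZVP//B3LYP-D3(BJ)/def2-SVP in the gas phase. And free energy? Its harmonic form gives a barrier of 33.7 kcal/mol above the separated molecules, in free energy (harmonic, 1 atm) at ωB97M-V/def2-TZVP//B3LYP-D3(BJ)/def2-SVP in the gas phase.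

What does the treatment of low modes after Grimme do? It gives each vibration an entropy between that of a harmonic oscillator and that of a free rotor, closer to the rotor the softer the vibration. With that treatment you get a barrier of 34.4 kcal/mol above the separated molecules, in free energy (low modes after Grimme, 1 atm) at ωB97M-V/def2-TZVP//B3LYP-D3(BJ)/def2-SVP in the gas phase.

Now change the standard state. The harmonic treatment then gives a barrier of 31.8 kcal/mol above the separated molecules, in free energy (harmonic, 1 M) at ωB97M-V/def2-TZVP//B3LYP-D3(BJ)/def2-SVP in the gas phase. Low modes after Grimme give a barrier of 32.5 kcal/mol above the separated molecules, in free energy (low modes after Grimme, 1 M) at ωB97M-V/def2-TZVP//B3LYP-D3(BJ)/def2-SVP in the gas phase.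

Where does the step lead? The path ends with a -21.7 kcal/mol reaction energy between the minima at the two ends of the path, in electronic energy at ωB97M-V/def2-TZVP//B3LYP-D3(BJ)/def2-SVP in the gas phase. The geometry level has a -14.1 kcal/mol reaction energy between the minima at the two ends of the path, in electronic energy at B3LYP-D3(BJ)/def2-SVP in the gas phase. The separated molecules show a -28.6 kcal/mol reaction energy between the separate, relaxed molecules of the two sides, in electronic energy at ωB97M-V/def2-TZVP//B3LYP-D3(BJ)/def2-SVP in the gas phase. The blind forecast of -22.0 kcal/mol for the reaction energy in electronic energy between the separate, relaxed molecules of the two sides at ωB97M-V/def2-TZVP//B3LYP-D3(BJ)/def2-SVP in the gas phase turned out 6.6 kcal/mol too high.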